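`O=[S@@:1]1[CH2:6][C:4](c2cccc(C(F)(F)F)c2)=[CH:9][CH2:5][O:7]1`

The bonds to find are C6-S1 and C5-O7: these two break in `O=[S@@:1]1[CH2:6][C:4](c2cccc(C(F)(F)F)c2)=[CH:9][CH2:5][O:7]1>>O=[S:1]=[O:7].FC(F)(F)c1cccc([C:4](=[CH2:6])[CH:9]=[CH2:5])c1`. The step drawn here, read from left to right, is a retro-hetero-Diels-Alder loss of sulfur dioxide from a sultine to a diene.

What do you have on the left? A six-membered ring, and you can walk round it: S1, C6, C4, C9, C5, O7, and back to S1. S1 is a stereocentre as drawn. It carries an exocyclic oxygen on a double bond, beside its single bonds to C6 and O7. C6 and C5 are both methylene carbons: C6 stands between S1 and C4, and C5 stands between C9 and O7. O7 joins C5 to S1 by single bonds. C4 and C9 share the one carbon-carbon double bond of this ring, and C9 bears one hydrogen. And C4? It carries a phenyl ring with a trifluoromethyl group in the meta position, and no bond of that aryl group changes.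

Does any bond form between atoms that are apart in the reactant? None does, and you are left with changes of order. C6-C4 rises to a double bond, and C9-C5 rises to a double bond. C4-C9 drops to a single bond. O7-S1 rises to a double bond.

What comes away? You get two molecules. One is sulfur dioxide, `O=[S:1]=[O:7]`, where S1 bears O7 and the exocyclic oxygen on double bonds. The other is the diene `[CH2:5]=[CH:9][C:4](=[CH2:6])c1cccc(C(F)(F)F)c1`, with methylene ends at C6 and C5 and the aryl group on C4.

Both barriers are electronic energies in the gas phase, counted from the reactant at its lowest located minimum, on geometries from B3LYP-D3(BJ)/def2-SVP. The path computed for this step runs through the exo saddle point, though the endo one is lower in energy. -0.3 kcal/mol: by so much this step's barrier moves from B3LYP/def2-SVP, 21.3 kcal/mol, to B3LYP-D3(BJ)/def2-SVP, 21.0 kcal/mol. For that change the class's median is -0.5 kcal/mol over 82 steps computed alike; eight of ten lie between -2.0 kcal/mol and +0.2 kcal/mol; this step lies inside that span. A small median move, -0.5 kcal/mol: what counts on a next step of this class computed alike is the allowance, 1.5 kcal/mol around the barrier at B3LYP/def2-SVP with the median added: it held in eight of ten or more of these steps. On this step itself 21.3 kcal/mol with the median added gives 20.8 kcal/mol, 0.2 kcal/mol from the 21.0 kcal/mol at B3LYP-D3(BJ)/def2-SVP: within that allowance; without the median added the miss is 0.3 kcal/mol; this step is one of the 82 steps counted.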